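`CC(C)(C)[N+:4](=[CH2:9])[O-:8].C[C:3]#[CH:2]>>CC(C)(C)[N:4]1[CH2:9][CH:2]=[C:3](C)[O:8]1`

`CC(C)(C)[N+:4](=[CH2:9])[O-:8].CS[C:3]#[CH:2]>>CS[C:3]1=[CH:2][CH2:9][N:4](C(C)(C)C)[O:8]1`

Read from left to right, both reactions drawn here are of one class: each is a 1,3-dipolar cycloaddition of a nitrone to an alkyne.

Both reactions start from one and the same nitrone, `[CH2:9]=[N+:4]([O-:8])C(C)(C)C`. In it the methylene carbon C9 is double-bonded to N4, which carries the formal positive charge and bears a tert-butyl group and O8, the oxygen with the formal negative charge. The partner in each case is a terminal alkyne with a C2-C3 triple bond and a hydrogen on C2: `[CH:2]#[C:3]C` in the methyl member and `[CH:2]#[C:3]SC` in the methylthio member. The bond changes as drawn are the same in both members. Two bonds form, C9-C2 and O8-C3, and none breaks. C9-N4 drops to a single bond, and C2-C3 is a double bond in the drawn product. The one group that is changed sits directly on C3, an atom that gains a bond: a methyl group in the methyl member, and a methylthio group, attached through its sulfur, in the methylthio member. Each product is a five-membered ring of N4, C9, C2, C3 and O8, with the tert-butyl group on N4: `CC1=CCN(C(C)(C)C)O1` from the methyl member and `CSC1=CCN(C(C)(C)C)O1` from the methylthio member.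

All barriers here are electronic energies from one level, B3LYP-D3(BJ)/def2-SVP; both members' barriers are counted from the separated molecules; the energies in both media rest on the geometries optimised in the gas phase; a gap is called only where it is larger than 1.0 kcal/mol.

The barriers in the gas phase are 8.5 kcal/mol for the methyl member and 5.3 kcal/mol for the methylthio member: the two lie 3.2 kcal/mol apart, and the methylthio member has the lower barrier.

For the methyl member the barrier in a conductor-like polarizable continuum model of toluene is 10.6 kcal/mol, for the methylthio member it is 7.4 kcal/mol: the two lie 3.2 kcal/mol apart, and the methylthio member has the lower barrier.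

Between the gas phase and the conductor-like model of toluene the two barriers move by +2.1 kcal/mol (the methyl member) and +2.1 kcal/mol (the methylthio member): taken as the methylthio member's barrier less the methyl member's, the gap is -3.2 kcal/mol before the change and after, no move to the tenth.

Among 266 counted pairs that 274 reactions of the class form, a barrier's move has a median size of 2.2 kcal/mol, a gap's move one of 0.2 kcal/mol, and eight of ten gaps move by no more than 0.4 kcal/mol; where the gap is called in the gas phase, in 183 pairs, the order holds in the conductor-like model of toluene in 173, turns in none and is too close to call in 10; the count holds this pair too.

As for a further pair of this class, carry the gap over from the gas phase to the conductor-like model of toluene unchanged and allow 0.4 kcal/mol, which covers eight cases of ten; a barrier by itself moves by 2.2 kcal/mol in the median, at least twice as far as a gap (0.2 kcal/mol); the 0.4 kcal/mol comes from the spread of the gaps' moves and holds nothing of the error of the continuum model.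

This pair's gap moves by 0.0 kcal/mol, within the 0.4 kcal/mol that eight of ten keep; the pair's order holds: the methylthio member has the lower barrier in the gas phase and in the conductor-like model of toluene.

How often such an estimate holds was counted on some computed cases of the class; for further cases it may hold less often.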